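`COC[CH2:1][OH:4].C[C:6](C(F)(F)F)=[O:8]>>COC[CH:1]=[O:4].C[C@H:6](C(F)(F)F)[OH:8]`

`C1CC1[CH2:1][OH:4].C[C:6](C(F)(F)F)=[O:8]>>C1CC1[CH:1]=[O:4].C[C@H:6](C(F)(F)F)[OH:8]`

Taken from left to right as drawn, the one reaction is an uncatalysed transfer of two hydrogens from an alcohol to a carbonyl group and so is the other.

Both reactions share one molecule on each side: the left-hand side of each holds the ketone `C[C:6](=[O:8])C(F)(F)F`, whose C6 carries a methyl group and a trifluoromethyl group and is doubly bonded to O8, and the right-hand side of each holds the secondary alcohol `C[C@@H:6]([OH:8])C(F)(F)F`, drawn as one enantiomer at C6. The other molecule on the left-hand side is an alcohol: `COC[CH2:1][OH:4]` in the methoxymethyl member, `[OH:4][CH2:1]C1CC1` in the cyclopropyl member. On the right-hand side stands the corresponding aldehyde, `COC[CH:1]=[O:4]` in the methoxymethyl member and `[O:4]=[CH:1]C1CC1` in the cyclopropyl member. In both reactions the right-hand side has two bonds absent from the left-hand side, H1-C6 and H4-O8, and two bonds of the left-hand side are gone, H1-C1 and O4-H4. C1-O4 rises to a double bond and C6-O8 drops to a single bond. The one group that is changed is the group on C1. The methoxymethyl member has a methoxymethyl group there, bonded to C1 through its methylene carbon; the cyclopropyl member has a cyclopropyl group, bonded to C1 through a ring carbon. On each side of each reaction this group stands directly on C1, an atom whose bonds change.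

The level B3LYP-D3(BJ)/def2-SVP and the gas phase are common to the four reaction energies; lower means more negative or less positive, and a lower member is named only where the two differ by more than 1.0 kcal/mol; the same structures, optimised at B3LYP-D3(BJ)/def2-SVP, are used for both kinds of energy, and the harmonic frequencies come from that level; both reaction energies are defined alike: the difference between the separate, relaxed molecules of the two sides, with the left-hand side subtracted; zero-point correction means adding, for each molecule, the energy that its harmonic vibrations keep at absolute zero. The methoxymethyl member's reaction energy in electronic energy amounts to -1.0 kcal/mol, the cyclopropyl member's to -8.5 kcal/mol, so that the cyclopropyl member lies 7.5 kcal/mol lower. Taken in the zero-point-corrected energy, the reaction energy is -1.2 kcal/mol in the methoxymethyl member's case and -8.2 kcal/mol in the cyclopropyl member's; the two differ by 7.0 kcal/mol, with the cyclopropyl member the lower. Subtracting the methoxymethyl member's reaction energy from the cyclopropyl member's gives the energy of a formal exchange: the cyclopropyl member's reaction forwards, the methoxymethyl member's backwards. The shifts from electronic energy to the zero-point-corrected energy are -0.2 kcal/mol (the methoxymethyl member) and +0.3 kcal/mol (the cyclopropyl member); the difference between the two changes by 0.5 kcal/mol, from -7.5 kcal/mol to -7.0 kcal/mol. From 215 reactions of this class 242 pairs were formed and counted: the median shift of a reaction energy is 0.3 kcal/mol in size, the median change of a difference 0.2 kcal/mol; eight in ten differences change by 0.4 kcal/mol or less; ranking is possible in electronic energy for 153 pairs: in the zero-point-corrected energy the ranking comes out the same in 145, opposite in none, too close to call in 8; that count includes this pair. In the case of one more pair from this class, carry the difference in electronic energy over unchanged; eight times out of ten the difference in the zero-point-corrected energy lies within 0.4 kcal/mol of that; in 145 of the 153 ranked pairs the lower member stays the same; single reaction energies are shifted more, but less than twice as much: 0.3 kcal/mol against 0.2 kcal/mol in the median; whether the harmonic treatment is right in itself, these counts do not say. The rule, applied to this pair, misses by 0.5 kcal/mol, outside the 0.4 kcal/mol allowed; the cyclopropyl member stays the lower member, in electronic energy and in the zero-point-corrected energy.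

How often such an estimate holds was counted on some computed cases of the class; for further cases it may hold less often.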